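`CCOC(=O)C(C)(C)[C:3]1([Cl:8])[N:4]=[N:2]1`

The bonds to look at are C3-N4 and C3-N2 of `CCOC(=O)C(C)(C)[C:3]1([Cl:8])[N:4]=[N:2]1>>CCOC(=O)C(C)(C)[C:3][Cl:8].[N:4]#[N:2]`: both break, and C3 forms no new bond. N4-N2, drawn double in the ring, is drawn triple in the departing `N#N`, while C3 stays bonded to Cl8 and to its carbon neighbour. The reactant `CCOC(=O)C(C)(C)[C:3]1([Cl:8])[N:4]=[N:2]1` is a three-membered ring of one carbon and two nitrogens, with chlorine on the ring carbon and, beside it, a carbon that bears two methyl groups. That outer carbon also bears the one group that is varied: ethoxycarbonyl here, ethyl in `CCC(C)(C)[C:3]1([Cl:8])[N:4]=[N:2]1`. The ethoxycarbonyl group brings two oxygen atoms, the ethyl group none. Everything else in the two molecules is identical. The varied group stands on no atom that loses a bond, but on a neighbour of such an atom: one carbon lies between it and C3. What does a change at that distance do to the barrier? Does it reach either of the breaking bonds at the transition state? Does it reach the energy of the end point?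

Energies come first, and unless something else is named, an energy here is an electronic energy at ωB97M-V/def2-TZVP on geometries from B3LYP-D3(BJ)/def2-SVP in the gas phase and a barrier is counted from the reactant at its lowest located minimum. For this pair, the calculation finds that from the ethyl member to the ethoxycarbonyl member the barrier in electronic energy above the reactant at its lowest located minimum at ωB97M-V/def2-TZVP//B3LYP-D3(BJ)/def2-SVP in the gas phase goes up by 1.8 kcal/mol, from 36.1 kcal/mol to 37.9 kcal/mol.

Attention now turns to the saddle point of each member. Both breaking bonds end on C3, the ring atom closest to the varied group, and both run to a nitrogen of the same ring. How long is each of them in each member, and do the two stretch evenly? Side by side, C3-N4 at the transition state of the ethoxycarbonyl member, 1.78 Å, is shorter than C3-N2, 2.09 Å, and C3-N4 at the transition state of the ethyl member, 1.77 Å, is shorter than C3-N2, 2.08 Å. How far has each bond travelled on its way from reactant to product? Here by bond order is meant the Wiberg bond order in the IAO basis, at B3LYP-D3(BJ)/def2-SVP. Set next to each other, the two members are about the same in the C3-N4 distance, the C3-N2 distance, the share of its change in bond order that C3-N4 has made and the share of its change in bond order that C3-N2 has made, all at the transition state. As for the place of the saddle point on the path, the transition state is central in both members.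

Where does the step end? The ethoxycarbonyl member ends at `CCOC(=O)C(C)(C)[C]Cl` and the ethyl member at `CCC(C)(C)[C]Cl`, each beside a nitrogen molecule. For this end point, the reaction energy in electronic energy between the separate, relaxed molecules of the two sides at ωB97M-V/def2-TZVP//B3LYP-D3(BJ)/def2-SVP in the gas phase for the ethyl member, 10.7 kcal/mol, and that for the ethoxycarbonyl member, 10.2 kcal/mol, are about the same. Read at the geometry optimisation's own level, the barrier in electronic energy above the reactant at its lowest located minimum at B3LYP-D3(BJ)/def2-SVP in the gas phase for the ethoxycarbonyl member, 37.5 kcal/mol, is higher than that for the ethyl member, 35.8 kcal/mol.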